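Start with what has to be made and what has to be broken, and read the labels off the reaction as drawn: `COC(=O)C[C:1](COC/[CH:5]=[CH:2]/[CH:6]=[CH2:4])=[CH2:3]>>COC(=O)C[C@@:1]12COC[C@@H:5]1[CH:2]=[CH:6][CH2:4][CH2:3]2`. The step drawn here, read from left to right, is an intramolecular Diels-Alder reaction. Which bonds are new on the right? You get two, C4-C3 and C5-C1. And which are gone? No pair of atoms comes apart here; what you lose are double bonds. C4-C6, C2-C5 and C3-C1 each drop to a single bond, and C6-C2 rises to a double bond. What do you have on the left? One open-chain molecule, holding a diene that runs C5, C2, C6, C4 and an alkene, C3-C1. A tether of methylene, ether oxygen and methylene links C1 to C5. What sits at the reacting atoms? C4 and C3 are both methylene ends. C5 carries one hydrogen and the tether. C1 carries the tether and a methylene arm that ends in the methyl ester group. And on the right? Again one molecule, now bicyclic. Its six-membered ring of carbons runs C1, C5, C2, C6, C4, C3, and a five-membered ring holding the ether oxygen shares C1-C5 with it. At the saddle point you find that ring fusion cis.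

The geometries, the harmonic frequencies and the energies all come from one level, B3LYP-D3(BJ)/def2-SVP in the gas phase; throughout this class one molecule becomes another; each reaction energy is the difference between the reactant and the product, each at its lowest located minimum: what the product side has, less what the reactant side has; 298.15 K, every species an ideal gas at 1 atm. A correction of +5.8 kcal/mol leads from this step's reaction energy of -33.8 kcal/mol in electronic energy to -28.0 kcal/mol in free energy. Of this correction +2.3 kcal/mol is zero-point energy and thermal enthalpy and +3.5 kcal/mol the entropy term. For the 14,077 computed steps of whatever class in which one molecule becomes another, the largest with 26 non-hydrogen atoms, the median of the corrections is 0.0 kcal/mol and four in five fall between -1.7 kcal/mol and +2.8 kcal/mol; for any such step of a class not counted here the electronic reaction energy stands as the estimate; margin 2.8 kcal/mol. Narrowed to this class (360 counted steps) the median correction is +7.5 kcal/mol and four in five fall between +6.3 kcal/mol and +9.1 kcal/mol; the step told here stands under that range. To estimate the reaction energy in free energy of a further step of this class, add 7.5 kcal/mol to its electronic reaction energy and allow 1.6 kcal/mol, as far as that range reaches from the median; what the margin covers is the correction's spread, not the error of a reaction energy. This step by the coarser rule: -33.8 kcal/mol unchanged, against -28.0 kcal/mol from the calculation, a gap of 5.8 kcal/mol, outside that rule's margin of 2.8 kcal/mol. By the class's rule the estimate is -33.8 kcal/mol plus 7.5 kcal/mol, or -26.3 kcal/mol: a gap of 1.7 kcal/mol to the computed -28.0 kcal/mol, outside that rule's margin of 1.6 kcal/mol; of the two the class's rule lands nearer.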